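What does it take for this chain of one carbon and several nitrogens to split into two molecules?

Let us take it slowly and start from the drawing: `[H]/N=[N:8]/[CH2:5][NH:3][NH2:2]>>[NH:3]=[CH2:5].[H]/N=[N:8]/[NH2:2]`. On the left, C5 is a methylene carbon with a nitrogen on each side. One of them, N8, carries a double bond to a further nitrogen, and that nitrogen bears a hydrogen. The other, N3, bears one hydrogen and is joined to N2, the amino group at the end of the chain. On the right stand two molecules. One is `[CH2:5]=[NH:3]`, built from C5 and N3. The other is `[H]/N=[N:8]/[NH2:2]`, where the amino group N2 sits on N8.

Now compare the two sides atom by atom. N2 has changed its neighbour, from N3 to N8, and the new bond is N2-N8. C5-N8 breaks. N3-N2 breaks. C5-N3 rises to a double bond. The double bond at N8 stands in both drawings, and N3 keeps its hydrogen. Those four atoms, N2, N3, C5 and N8, are the reacting atoms, and at the transition state they form a ring of four atoms.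

Two conventions for our walk along the path: what follows is electronic energy at B3LYP-D3(BJ)/def2-SVP in the gas phase wherever nothing else is named, with each barrier counted from the minimum at the reactant end of the path; and by bond order is meant the Wiberg bond order in the IAO basis.

Take the three bonds N2-N8, C5-N8 and N3-N2. 24% into the stretch of the path in which the bonds change, the electronic energy at B3LYP-D3(BJ)/def2-SVP in the gas phase stands at 80.0 kcal/mol above the minimum at the reactant end of the path; N2-N8 is 1.57 Å long (bond order 0.68), C5-N8 is 1.57 Å long (0.90), N3-N2 is 1.48 Å long (0.98).

Where does the transition state lie? The transition state comes at 37% of the stretch of the path in which the bonds change. How high is it? The calculation gives a barrier in electronic energy above the minimum at the reactant end of the path at B3LYP-D3(BJ)/def2-SVP in the gas phase that comes to 90.7 kcal/mol. Beside it stands a barrier in electronic energy above the minimum at the reactant end of the path at ωB97M-V/def2-TZVP//B3LYP-D3(BJ)/def2-SVP in the gas phase that comes to 92.0 kcal/mol. How far have the bond changes come there? Judged by how far the bond changes have come at the transition state, 42% on average (under 40% early, over 60% late), the transition state is central; the per cent of the stretch says where it lies on the way, which is another measure. And where does N2-N8 stand at that point against C5-N8 and N3-N2? At the transition state, N2-N8 is further along than C5-N8, and N2-N8 is further along than N3-N2 at the transition state.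

Do the bonds change together or one after the other? Along the path C5-N8 lags behind N2-N8, and along the path N3-N2 lags behind N2-N8. The path has a single stage.

C5-N8 and N3-N2 are the two bonds to look at next. 74% into the stretch of the path in which the bonds change, the electronic energy at B3LYP-D3(BJ)/def2-SVP in the gas phase stands at 38.4 kcal/mol above the minimum at the reactant end of the path; N2-N8 is 1.43 Å long (bond order 1.02), C5-N8 is 2.11 Å long (0.16), N3-N2 is 2.27 Å long (0.06). At 74% of that stretch the path is not yet at its end: the energy there lies 45.1 kcal/mol above the minimum at the product end of the path. For the whole step, the calculation finds a reaction energy in electronic energy between the minima at the two ends of the path at B3LYP-D3(BJ)/def2-SVP in the gas phase that comes to -6.7 kcal/mol.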